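`C/[N:1]=[N+:4](\C)[N-:9]C(=O)C(F)(F)F.c1cc([C:7]#[CH:5])co1`

Notes on this step. N1 carries a methyl group, N4 in the middle carries another methyl group and the formal positive charge, and N9 carries the formal negative charge and the trifluoroacetyl group. On the other partner, C7 bears the furan ring and C5 is the terminal carbon with its hydrogen. As drawn: `C/[N:1]=[N+:4](\C)[N-:9]C(=O)C(F)(F)F.c1cc([C:7]#[CH:5])co1>>C[N:1]1[N:4](C)[N:9](C(=O)C(F)(F)F)[CH:5]=[C:7]1c1ccoc1`. The step drawn here, read from left to right, is a 1,3-dipolar cycloaddition of an azimine to an alkyne. N1-C7 and N9-C5 form, and the product ring has five atoms: N1, N4, N9, C5 and C7.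

The forecaster reasoned that the alkyne would be a sluggish partner because its triple bond would have to bend. It reasoned that the dipole would be a high-energy, reactive one. Closing the ring would relieve its charge separation. Relief of that separation should lower the barrier and should make the step exothermic. The forecaster expected the trifluoroacetyl group to stabilize the product by taking the lone pair of N9 into its carbonyl. The furan ring was expected to conjugate with the new carbon-carbon double bond.

Now for the height of the barrier. What follows is electronic energy at ωB97M-V/def2-TZVP on geometries from B3LYP-D3(BJ)/def2-SVP in the gas phase wherever nothing else is named, with each barrier counted from the separated molecules. The calculation gives a 12.4 kcal/mol barrier in electronic energy above the separated molecules at ωB97M-V/def2-TZVP//B3LYP-D3(BJ)/def2-SVP in the gas phase. The blind forecast of 15.0 kcal/mol for the barrier in electronic energy above the separated molecules at ωB97M-V/def2-TZVP//B3LYP-D3(BJ)/def2-SVP in the gas phase came out 2.6 kcal/mol too high.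

Next, the same saddle point in other kinds of energy. The first stop is a 13.0 kcal/mol barrier in electronic energy with zero-point energy above the separated molecules at ωB97M-V/def2-TZVP//B3LYP-D3(BJ)/def2-SVP in the gas phase. The enthalpy of activation is the difference in enthalpy between the saddle point and the separated molecules. Here that comes to a 12.7 kcal/mol barrier in enthalpy above the separated molecules at ωB97M-V/def2-TZVP//B3LYP-D3(BJ)/def2-SVP in the gas phase. Free energy enters with a 26.1 kcal/mol barrier in free energy (harmonic, 1 atm) above the separated molecules at ωB97M-V/def2-TZVP//B3LYP-D3(BJ)/def2-SVP in the gas phase. The low-mode treatment brings a 27.1 kcal/mol barrier in free energy (low modes after Grimme, 1 atm) above the separated molecules at ωB97M-V/def2-TZVP//B3LYP-D3(BJ)/def2-SVP in the gas phase. Changing the standard state gives a 24.2 kcal/mol barrier in free energy (harmonic, 1 M) above the separated molecules at ωB97M-V/def2-TZVP//B3LYP-D3(BJ)/def2-SVP in the gas phase. Its counterpart with the other low-mode treatment is a 25.2 kcal/mol barrier in free energy (low modes after Grimme, 1 M) above the separated molecules at ωB97M-V/def2-TZVP//B3LYP-D3(BJ)/def2-SVP in the gas phase.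

Then the question of how far the number moves from one level to the next. Keeping the structures of the saddle point and of the minima on both sides as B3LYP-D3(BJ)/def2-SVP gave them, the barrier in electronic energy above the separated molecules in the gas phase is 6.2 kcal/mol at B3LYP-D3(BJ)/def2-SVP, 11.4 kcal/mol at M06-2X/6-311+G(d,p), 8.8 kcal/mol at M06-2X/6-31G(d), 10.2 kcal/mol at PBE0-D3(BJ)/def2-TZVP and 12.4 kcal/mol at ωB97M-V/def2-TZVP. Each shift is worth having on its own for later. Taking the levels in turn, in electronic energy in the gas phase, the change from B3LYP-D3(BJ)/def2-SVP to M06-2X/6-31G(d)//B3LYP-D3(BJ)/def2-SVP raises the barrier, counted from the separated molecules, by 2.7 kcal/mol. Next in line, in electronic energy in the gas phase, the change from B3LYP-D3(BJ)/def2-SVP to M06-2X/6-311+G(d,p)//B3LYP-D3(BJ)/def2-SVP raises the barrier, counted from the separated molecules, by 5.2 kcal/mol. For the remaining functional, in electronic energy in the gas phase, the change from B3LYP-D3(BJ)/def2-SVP to PBE0-D3(BJ)/def2-TZVP//B3LYP-D3(BJ)/def2-SVP raises the barrier, counted from the separated molecules, by 4.0 kcal/mol.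

Solvent shifts come last. One pair: going from the gas phase to a conductor-like polarizable continuum model of toluene at B3LYP-D3(BJ)/def2-SVP, in electronic energy, raises the barrier, counted from the separated molecules, by 3.4 kcal/mol, and going from the gas phase to the SMD (solvation model based on density) continuum model of toluene at B3LYP-D3(BJ)/def2-SVP, in electronic energy, raises the barrier, counted from the separated molecules, by 1.7 kcal/mol. The other pair: going from the gas phase to a conductor-like polarizable continuum model of acetonitrile at B3LYP-D3(BJ)/def2-SVP, in electronic energy, raises the barrier, counted from the separated molecules, by 6.0 kcal/mol, and going from the gas phase to the SMD (solvation model based on density) continuum model of acetonitrile at B3LYP-D3(BJ)/def2-SVP, in electronic energy, raises the barrier, counted from the separated molecules, by 5.2 kcal/mol.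

Finally, where the step leads. The path ends with a reaction energy in electronic energy between the minima at the two ends of the path at ωB97M-V/def2-TZVP//B3LYP-D3(BJ)/def2-SVP in the gas phase that comes to -49.4 kcal/mol. The geometry's own level has a reaction energy in electronic energy between the minima at the two ends of the path at B3LYP-D3(BJ)/def2-SVP in the gas phase that comes to -49.4 kcal/mol. The separate molecules show a reaction energy in electronic energy between the separate, relaxed molecules of the two sides at ωB97M-V/def2-TZVP//B3LYP-D3(BJ)/def2-SVP in the gas phase that comes to -62.2 kcal/mol. The blind forecast of -45.0 kcal/mol for the reaction energy in electronic energy between the separate, relaxed molecules of the two sides at ωB97M-V/def2-TZVP//B3LYP-D3(BJ)/def2-SVP in the gas phase came out 17.2 kcal/mol too high.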